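The bonds change in the five-membered ring of the reactant: `C[CH:9]1O[C:6](=O)[CH:3](N)[C:7]1=O>>C[CH:9]1O[C:6]1=O.N[CH:3]=[C:7]=O`. A carbon-carbon bond forms, two carbon-carbon bonds break and a carbon-carbon single bond becomes a double bond: this step and the other members of its class, steps that start from one molecule, taken from two public data sets and computed anew, share this pattern of bonds. Of a structure only the changing bonds, and which of them have an atom in common, decide on membership; 10 non-hydrogen atoms is the largest member's size.

The reactant is one molecule, a cyclic ester with a ketone in the same ring. The ring runs from C9 through the ring oxygen to C6, on to C3 and C7, and back to C9. C9 bears a methyl group and a hydrogen. C6 is the carbonyl carbon of the ester, bonded to the ring oxygen and to C3. C3 bears an amino group and a hydrogen and is bonded to both carbonyl carbons. C7 is the ketone carbon, bonded to C3 and C9. The four carbons C9, C6, C3 and C7 are the reacting atoms, and at the saddle point they form a ring of four atoms. In the reactant, C9 and C6 are linked through the ring oxygen but not bonded to each other. C9-C6 forms. C9-C7 breaks, and C3-C6 breaks. C3-C7 rises to a double bond. Two molecules result. One is a three-membered ring of C9, the oxygen and C6, in which C9 bears the methyl group and C6 its carbonyl oxygen. The other is an open chain in which C3, with its amino group and hydrogen, is double-bonded to C7, and C7 bears its carbonyl oxygen.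

In this class one molecule passes through the saddle point; level, geometries and harmonic frequencies: B3LYP-D3(BJ)/def2-SVP; an ideal gas, 298.15 K, 1 atm; barriers count from the minimum at the reactant end of the path. From electronic to Gibbs free energy a barrier adds three changes: zero-point energy, thermal enthalpy, and entropy times minus the temperature. A correction of -3.8 kcal/mol leads from this step's barrier of 96.3 kcal/mol in electronic energy to 92.5 kcal/mol in free energy. By itself the entropy term is -0.2 kcal/mol: on one molecule's way to the saddle point, translation and nearly all rotation stay as they were. 406 steps counted for the class: a median correction of -2.1 kcal/mol, four in five between -3.5 kcal/mol and -1.0 kcal/mol; this step's correction lies under that range. An estimate for a further step of the class: its electronic barrier with 2.1 kcal/mol taken off, give or take 1.4 kcal/mol; at least four counted steps in five bear that out. What the median correction gives here, 94.2 kcal/mol, misses the computed 92.5 kcal/mol by 1.7 kcal/mol: outside the margin.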